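What sits on and next to the reacting atoms in `C/[N+:4]([CH2-:5])=[CH:1]/[C:3](C)=O.CO/[CH:9]=[CH:7]/C>>CO[C@@H:9]1[CH2:5][N:4](C)[C@H:1]([C:3](C)=O)[C@H:7]1C`?

The step drawn here, read from left to right, is a 1,3-dipolar cycloaddition of an azomethine ylide to an alkene.

The ylide has its reacting ends at C1 and C5. C5 is a methylene end with a formal negative charge, bonded to N4, which holds the formal positive charge and a methyl group. C1 is double-bonded to N4, bears one hydrogen and is joined to C3, the carbonyl carbon of an acetyl group.

And the alkene? Its reacting atoms are C7 and C9, joined by the double bond. C9 bears a methoxy group and one hydrogen; C7 bears a methyl group and one hydrogen.

Which bonds change? Two bonds form: C1-C7 and C5-C9. C1-N4 and C7-C9 each drop to a single bond.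

What does the product hold? A five-membered ring runs through C1, N4, C5, C9 and C7, and the formal charges of the ylide are gone. C1, C7 and C9 are stereocentres as drawn, each with one hydrogen, and C5 is now a ring methylene group between N4 and C9.

The structures are the gas-phase ones throughout, and a solvent model is laid on them in single-point calculations; every barrier is taken from the separated molecules; every barrier here is an electronic energy at B3LYP-D3(BJ)/def2-SVP. This step's numbers are for its endo transition state, which lies above the exo one. Endo and exo go by the alkene's methyl group here, and not by its ether group. This step's barrier stands at 6.4 kcal/mol in the gas phase and at 9.3 kcal/mol in a conductor-like polarizable continuum model of acetonitrile; the shift with the change of medium is +2.9 kcal/mol. With 168 steps of this class counted, the barrier shifts by a median of +2.4 kcal/mol, in eight of ten steps by +1.6 kcal/mol to +3.5 kcal/mol; this step belongs to those counted and lies within that span. Should a further step of the class come up, add 2.4 kcal/mol to its barrier in the gas phase to estimate the one in the conductor-like model of acetonitrile, the margin being 1.1 kcal/mol, the span's greatest distance from the median; no error of a continuum model is in that margin, only the spread of the shift. Worked through for this step, 6.4 kcal/mol plus 2.4 kcal/mol equals 8.8 kcal/mol, beside 9.3 kcal/mol computed in the conductor-like model of acetonitrile, so that 0.5 kcal/mol lies between the two, inside the margin; had nothing been added, 2.9 kcal/mol would lie between the two.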